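`Fc1cc2c(cc1F)[n:10][c:12](-[c:7]1[c:5]([C:6](F)([CH3:1])[F:2])[n:11]cn[cH:8]1)[n:9]2C1C[CH2:4]1`

The same atoms sit in the same places on both sides of this step: a benzimidazole carrying fluorines on its benzene ring and a cyclopropyl ring on N9, joined at C12 to C7 of a pyrimidine with a difluoroethyl group on C5. Here is the drawing.

`Fc1cc2c(cc1F)[n:10][c:12](-[c:7]1[c:5]([C:6](F)([CH3:1])[F:2])[n:11]cn[cH:8]1)[n:9]2C1C[CH2:4]1`

The moving part is the bond between the rings, C7-C12, and the pyrimidine swings on it against the benzimidazole. No bond forms or breaks: this is the passage of two joined aromatic rings through one plane. Now read across that bond, atom against atom. Next to the axis, N9 bears a branched alkyl carbon, N10 is bare, C5 bears a branched alkyl carbon and C8 bears a hydrogen. Take the passage itself and pair the atoms off on your sketch. In the flat form C5 lines up with N10, and C8 with N9.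

Seeing only the drawing, the forecaster reasoned that both sides of the bond are crowded, with C6 uneasy beside N10 and its fluorines repelling the lone pair there, while H8 presses against the hydrogen on the ring carbon attached to N9. The forecaster judged that conjugation between electron-poor rings offers little reward for flattening, and it expected a strong twist at the start, wider than in a simple ortho-methyl system. It took this flat form as the kinder of the available passages, with the large group facing the lone pair instead of the substituted nitrogen, and it let that limit the barrier. It pictured the difluoroethyl group rotating on the way in, keeping a fluorine or the methyl out of the in-plane spot facing N10, the ring on N9 turning or bending away from H8, and the angles at C7 and C12 splaying open. Those relaxations, it reasoned, absorb part of the strain but leave both contacts standing at once, and it committed to a barrier of middling height.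

Here is what the calculation found, starting with how to read its numbers. Energies are electronic, for the gas phase, and a barrier counts from the starting minimum; a free energy is named as such. The level is a learned one: OrbMol v2, a neural network potential that copies ωB97M-V/def2-TZVPD; only one starting conformer was followed. The calculation gives a climb of 13.0 kcal/mol in electronic energy to the saddle point, with 14.1 kcal/mol as a free energy of activation (298 K, low modes after Grimme) beside it. The same path carries a return barrier of 11.1 kcal/mol in electronic energy. The step ends 1.9 kcal/mol above where it began in electronic energy. In free energy the end lies at 1.7 kcal/mol against the start.

Now trace the shape along the path, as the pyrimidine swings past the benzimidazole. The twist about C7-C12 moves from about 60° through 10° at the transition state to about 65°. At the transition state the torsion angle C5-C7-C12-N9 comes to 167°. C7-C12 keeps the value 1.48 Å from start to end. Then put your finger on the neighbours that meet across the bond, with F2 on C6, H8 on C8 and C4 in the cyclopropyl ring. At the transition state F2···N10 is down to 2.68 Å. At the transition state H8···C4 is down to 2.29 Å. Check the hinge as well. The angle C7-C12-N9 reads 126° at the transition state, against 124° in the form it leaves and 121° in the form it reaches. Then look at the difluoroethyl group itself, with C1 as its methyl carbon and N11 as the ring nitrogen beside C5. At the transition state the dihedral angle C1-C6-C5-N11 comes to 9°, and the group joined through C6-C5 turns along with it.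

Mark the edge of this path on your sketch before you build on it. The other way through the plane, with C5 facing N9, was not computed.

Last, hold the forecast up against the calculation. The forecast of 65° for the twist at the start was about 5° too wide. The forecast of 10.0 kcal/mol for the barrier was 3.0 kcal/mol too low.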